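Student: How do I read this step, from the drawing to the barrier?

Tutor: Where between the two starting molecules and the product does the saddle point lie? Begin with the drawing: `C[N+:3](=[CH2:7])[CH2-:6].COC[N:2]=[CH2:8]>>COC[N:2]1[CH2:6][N:3](C)[CH2:7][CH2:8]1`. The step drawn here, read from left to right, is a 1,3-dipolar cycloaddition of an azomethine ylide to an imine. Here partner A is `[CH2:7]=[N+:3]([CH2-:6])C`, which bears N3, C6 and C7, and partner B is `[CH2:8]=[N:2]COC`, which bears N2 and C8.

Now read the atoms. In partner A, N3 carries a methyl group and a formal positive charge, it is double-bonded to C7, and C6 carries a formal negative charge. In partner B, N2 carries the methoxymethyl group and is double-bonded to C8. Two bonds form, C7-C8 and C6-N2. Five atoms, N2, C6, N3, C7 and C8, close into a ring in the product. C7-N3 drops to a single bond, and C8-N2 drops to a single bond.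

By bond order is meant the Wiberg bond order in the IAO basis, by charge the IAO charge, at B3LYP-D3(BJ)/def2-SVP. How long are the new bonds at the saddle point, and how far has each come? The optimised structure has C7-C8 at 2.32 Å and C6-N2 at 2.45 Å at the transition state. In the product they stand as C7-C8 measuring 1.53 Å at the product end of the path and C6-N2 measuring 1.46 Å. The calculation then assigns C7-C8 with a bond order of 0.32 at the transition state and C6-N2 with a bond order of 0.21. C7-C8 has made 24% of its change in bond order, and C6-N2 has made 16% of its change in bond order. The pair has a synchronicity of 0.78 at the transition state. What about the bonds of the two partners? At this point we find C7-N3 with a bond order of 1.24 at the transition state, C8-N2 with a bond order of 1.65 and N3-C6 with a bond order of 1.44. On average the two forming bonds stand at 20% of their change in bond order. This answers where we stand: the saddle point is early.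

Which partner gives electrons to the other? Begin with the frontier orbitals. The gap from the HOMO of partner A to the LUMO of partner B at B3LYP-D3(BJ)/def2-SVP, 3.6 eV, is smaller than the gap from the HOMO of partner B to the LUMO of partner A at B3LYP-D3(BJ)/def2-SVP, 6.9 eV. Partner A has given up 0.21 e of charge at the transition state, and partner B has taken up 0.21 e of charge at the transition state.

Now the energies. Unless something else is named, an energy here is an electronic energy at ωB97M-V/def2-TZVP on geometries from B3LYP-D3(BJ)/def2-SVP in the gas phase and a barrier is counted from the separated molecules. What does it cost to bend each partner into shape? The electronic distortion energy of partner A at B3LYP-D3(BJ)/def2-SVP in the gas phase, 6.0 kcal/mol, and that of partner B, 5.5 kcal/mol, are about the same. Against that bending stands an electronic interaction energy of -19.3 kcal/mol between the two distorted partners at the transition state at B3LYP-D3(BJ)/def2-SVP in the gas phase.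

How high is the barrier, then? The calculation gives a -4.1 kcal/mol barrier above the separated molecules, in electronic energy at ωB97M-V/def2-TZVP//B3LYP-D3(BJ)/def2-SVP in the gas phase. Beside it stands a 1.7 kcal/mol barrier above the complex of the two partners, in electronic energy at ωB97M-V/def2-TZVP//B3LYP-D3(BJ)/def2-SVP in the gas phase. The separated molecules first bind to a complex that lies 5.8 kcal/mol below them; the saddle point lies above that complex and below the separated molecules: hence the minus sign.

Where does the step end? The ring comes out at a -66.7 kcal/mol reaction energy between the separate, relaxed molecules of the two sides, in electronic energy at ωB97M-V/def2-TZVP//B3LYP-D3(BJ)/def2-SVP in the gas phase.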